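`C/[C:4](=[N:2]\O)[O:5][CH:6]=O`

Ring of four atoms at the saddle point, C4, N2, C6 and O5, and every bond change of this step lies in it: `C/[C:4](=[N:2]\O)[O:5][CH:6]=O>>C[C:4]([N:2](O)[CH:6]=O)=[O:5]`. What changes in this step is this: a carbon-nitrogen bond forms, a carbon-oxygen bond breaks, a carbon-oxygen single bond becomes a double bond and a carbon-nitrogen double bond becomes a single bond; the class of this step holds steps that start from one molecule, taken from two public data sets and computed anew, that share one pattern of such changes with it. The sorting looks at the changing bonds and at which of them share an atom, at nothing beyond in the molecule; the members hold up to 9 non-hydrogen atoms.

Reactant first, and it is a neutral molecule with no formal charges drawn. C4 carries a methyl group, a double bond to N2 and a single bond to O5. N2 has one further substituent, a hydroxy group. O5 has two single bonds and links C4 to C6. C6 is a formyl carbon, with one hydrogen and a doubly bonded oxygen of its own. N2 and O5 are both neighbours of C4, and they are the two atoms that C6 can bond to in this step. C6-N2 forms and C6-O5 breaks. In the same step, C4-O5 rises to a double bond and C4-N2 drops to a single bond. Reactant and product are isomers, and the product is neutral as drawn too. What is new in the product: N2 bears three single bonds, to the hydroxy oxygen, to C4 and to C6, and it holds two acyl groups, an acetyl group built on C4 and the formyl group on C6. O5 is a carbonyl oxygen bonded to C4 alone.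

One level throughout, B3LYP-D3(BJ)/def2-SVP, geometries and harmonic frequencies included; 298.15 K, an ideal gas at 1 atm; in this class one molecule passes through the saddle point; each barrier is taken from the minimum at the reactant end of the path. From electronic to Gibbs free energy a barrier adds three changes: zero-point energy, thermal enthalpy, and entropy times minus the temperature. This step's barrier is 26.3 kcal/mol in electronic energy and 26.2 kcal/mol in free energy: a correction of -0.1 kcal/mol. 46 of this class's steps give a median correction of -1.9 kcal/mol; their middle four fifths span -3.6 kcal/mol to -0.4 kcal/mol; the step told here lies over that range. An estimate for a further step of the class: its electronic barrier with 1.9 kcal/mol taken off, give or take 1.7 kcal/mol; at least four counted steps in five bear that out. For this step the median correction gives 24.4 kcal/mol, the computed barrier 26.2 kcal/mol: a gap of 1.8 kcal/mol, outside the margin.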